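`Clc1ccccc1-c1ncccc1[CH:3]=[O:8].[MnH:1]<-1<-2(<-[C-]#[O+])(<-[C-]#[O+])<-[P:5](C)(CC[NH:7]1CC[P:4]2(C)C)C`

I begin beside the metal: Mn1 carries H1, and it also carries N7, P4 and P5. N7 carries H7, and an ethylene bridge runs from N7 to each phosphorus atom. I now look at the whole step. `Clc1ccccc1-c1ncccc1[CH:3]=[O:8].[MnH:1]<-1<-2(<-[C-]#[O+])(<-[C-]#[O+])<-[P:5](C)(CC[NH:7]1CC[P:4]2(C)C)C>>[Mn+:1]<-1<-2(<-[C-]#[O+])(<-[NH:7](CC[P:5]1(C)C)CC[P:4]2(C)C)<-[C-]#[O+].Clc1ccccc1-c1ncccc1[CH2:3][O-:8]`. The partner is a pyridine ring bearing the aldehyde group C3-O8 and, on the next ring carbon, a chlorophenyl group. At the end the drawing shows a manganese cation and an alkoxide on C3. OrbMol v2 (a neural network potential) provided the energies and geometries. In the starting complex Mn1 bears two carbon monoxide ligands and an amine pincer with two dimethylphosphino arms. H1 is the atom I follow. By the drawing, C3-H1 forms while Mn1-H1 breaks. The drawing shows a hydride transfer from manganese to a carbonyl carbon, which gives an ion pair. I have some questions about what the drawing leaves open.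

Do the partners begin apart? At the start the two drawn molecules make up a single complex. Where does H1 sit on its way across? Mn1-H1 is 1.71 Å at the transition state. At the saddle point C3-H1 comes to 1.69 Å. Does O8 already reach H7? O8···H7 stands at 1.77 Å at the saddle. N7-H7 is 1.03 Å in the transition structure. At the transition state O8-C3 comes to 1.24 Å. How does the pincer hold the metal? Mn1-N7 comes to 2.14 Å in the transition state. Mn1-P5 is 2.24 Å at the transition state. Mn1-P4 stands at 2.25 Å at the transition state. Does H1 leave the metal entirely? The drawing leaves it out, but at the end H1 is still held by Mn1 as well. What becomes of H7? H7 stays on N7, and at the end it holds O8 in an ion pair, and its own move was not followed. No bond lengths are given for the start and the end, as too few were checked.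

Now I turn to the energies. The complex was taken as a singlet at all three points. OrbMol v2 imitates ωB97M-V/def2-TZVPD, and a small network trained at this level on similar steps corrected its electronic energies. Zero-point energy is not part of the electronic energies, and a hydrogen moves in this step. Barriers are counted from the starting minimum, as gas-phase electronic energy. What does the step cost? I read off a 3.6 kcal/mol barrier. A single arrangement and conformer of the partners was followed, and a lower one is not ruled out. And where does it finish? The second minimum sits 2.6 kcal/mol below the first. I also note a return barrier of 6.2 kcal/mol. Just this step of the cycle was calculated.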